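In `COC(=O)c1ccc(/[CH:4]=[S+:3]/[O-:9])cc1.CC(=O)[C:2]#[CH:1]>>COC(=O)c1ccc([C@@H:4]2[S:3][O:9][CH:1]=[C:2]2C(C)=O)cc1` two bonds have to be made, C4-C2 and O9-C1. Nothing in the drawing is broken outright. C4-S3 drops to a single bond, C2-C1 drops to a double bond, and S3-O9 is drawn as a single bond on both sides of the arrow.

The sulfur-bearing partner carries a chain of three atoms, C4, S3 and O9, on an aryl ring whose para position holds the methyl ester group. C4 bears one hydrogen, S3 has a formal positive charge and O9 a formal negative charge. The other partner is a terminal alkyne: C1 bears hydrogen, and C2 bears the acetyl group. The two ends of the chain, C4 and O9, are the atoms that reach the alkyne, and S3 in the middle keeps its two neighbours. As drawn, C4 goes to the acetyl-bearing C2 and O9 goes to the terminal C1.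

The product holds a ring of five atoms, read round as C4, S3, O9, C1 and C2. The formal charges on S3 and O9 are gone, and O9 is now bonded to both S3 and C1. The acetyl group stays on C2 and the hydrogen stays on C1. C4 now has four different neighbours, namely hydrogen, the aryl ring, S3 and C2, and it is drawn as a single stereocentre. At the saddle point the reacting atoms form a ring of five atoms.

No structure was relaxed in a solvent: each number there rests on single points at the gas-phase geometries and is set against the gas phase; energies are electronic, at B3LYP-D3(BJ)/def2-SVP, the barrier counted from the complex of the two partners; 0.5 kcal/mol or less counts as about the same. For this ring closure the calculation finds a barrier of 12.4 kcal/mol in the gas phase. The conductor-like model raises the barrier by 0.5 kcal/mol in acetonitrile and raises it by 0.3 kcal/mol in toluene: both count as about the same as in the gas phase. SMD raises the barrier by 0.4 kcal/mol in acetonitrile and raises it by 0.2 kcal/mol in toluene: both count as about the same as in the gas phase. The conductor-like model and SMD lie within 0.5 kcal/mol of each other in the barrier, for each solvent. The charges are IAO charges. The labelled atoms are C4, S3 and O9 of the chain and C1 and C2 of the alkyne, and the bonds that change at them are C4-C2, O9-C1, C4-S3, C2-C1 and S3-O9. The labelled atoms bear 0.46 e less charge, whatever its sign, at the transition state than at the reactant end of the path. Of every 100 steps computed alike whose labelled atoms bear over 0.10 e less charge, signs aside, at the transition state, acetonitrile in the conductor-like model lowers the barrier in 31, leaves it about the same in 35 and raises it in 34: this step is one of the 35 with about the same barrier; in SMD acetonitrile leaves this step's barrier about the same. The def2-SVP basis is too small for the bonds of oxidised sulfur. B3LYP-D3(BJ)/def2-SVP puts this step's gas-phase barrier too low: on the same geometries ωB97M-V/def2-TZVP gives 20.6 kcal/mol.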